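Three bonds are on my list in `C[Se@:8](=[O:3])[C@:4](C)(CCC1CC1)[CH3:1]>>C[Se:8][OH:3].C[C:4](CCC1CC1)=[CH2:1]`: H1-O3 forms, H1-C1 breaks, C4-Se8 breaks. The step drawn here, read from left to right, is a selenoxide syn elimination.

I read the left side. Se8 carries a methyl group, O3 and C4. C4 carries Se8, a methyl group, C1 and a chain of two methylene groups that ends in a three-membered ring. H1 is bonded to C1, so H1 has to pass from C1 to O3. On the right, C1-C4 rises to a double bond in `[CH2:1]=[C:4](C)CCC1CC1`. O3 stays on Se8, with O3-Se8 dropping from a double to a single bond, and now carries H1 in `C[Se]O`. The three-membered ring stands in the chain on both sides, and none of my bonds touches it.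

The geometry comes from B3LYP-D3(BJ)/def2-SVP. The saddle point and the minima on both sides were optimised there, and every other level is a single point on those geometries. How high is the barrier at the geometry's own level? What does each other level give on these structures? What do the levels give for the two sides as separate molecules?

I fix my convention now: unless something else is named, barriers are counted from the reactant at its lowest located minimum and given in electronic energy, in the gas phase, at B3LYP-D3(BJ)/def2-SVP. My starting number is a barrier that comes to 16.6 kcal/mol above the reactant at its lowest located minimum, in electronic energy at B3LYP-D3(BJ)/def2-SVP in the gas phase. I keep the structures and move to the next single point. That brings a barrier that comes to 19.0 kcal/mol above the reactant at its lowest located minimum, in electronic energy at B3LYP/6-31G(d)//B3LYP-D3(BJ)/def2-SVP in the gas phase. With the dispersion term in place, the step has a barrier that comes to 19.1 kcal/mol above the reactant at its lowest located minimum, in electronic energy at B3LYP-D3(BJ)/6-31G(d)//B3LYP-D3(BJ)/def2-SVP in the gas phase. Now I turn to a second functional, on the basis set of the geometry. There the calculation finds a barrier that comes to 18.6 kcal/mol above the reactant at its lowest located minimum, in electronic energy at PBE0-D3(BJ)/def2-SVP//B3LYP-D3(BJ)/def2-SVP in the gas phase. That same functional on the remaining basis set has a barrier that comes to 21.1 kcal/mol above the reactant at its lowest located minimum, in electronic energy at PBE0-D3(BJ)/def2-TZVP//B3LYP-D3(BJ)/def2-SVP in the gas phase.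

Now the two sides as separate molecules, in the same order. The geometry's own level has a reaction energy of 3.4 kcal/mol between the separate, relaxed molecules of the two sides, in electronic energy at B3LYP-D3(BJ)/def2-SVP in the gas phase. The next single point brings a reaction energy of -2.5 kcal/mol between the separate, relaxed molecules of the two sides, in electronic energy at B3LYP/6-31G(d)//B3LYP-D3(BJ)/def2-SVP in the gas phase. With the dispersion term in place, I read a reaction energy of 6.0 kcal/mol between the separate, relaxed molecules of the two sides, in electronic energy at B3LYP-D3(BJ)/6-31G(d)//B3LYP-D3(BJ)/def2-SVP in the gas phase. The second functional has a reaction energy of 7.0 kcal/mol between the separate, relaxed molecules of the two sides, in electronic energy at PBE0-D3(BJ)/def2-SVP//B3LYP-D3(BJ)/def2-SVP in the gas phase. On the remaining basis set, the entry is a reaction energy of 7.3 kcal/mol between the separate, relaxed molecules of the two sides, in electronic energy at PBE0-D3(BJ)/def2-TZVP//B3LYP-D3(BJ)/def2-SVP in the gas phase.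

I go back to the barrier and set each single point against the geometry's own level. I begin where I began before. In electronic energy in the gas phase, the change from B3LYP-D3(BJ)/def2-SVP to B3LYP/6-31G(d)//B3LYP-D3(BJ)/def2-SVP raises the barrier, counted from the reactant at its lowest located minimum, by 2.4 kcal/mol. Then the dispersion term is in place. In electronic energy in the gas phase, the change from B3LYP-D3(BJ)/def2-SVP to B3LYP-D3(BJ)/6-31G(d)//B3LYP-D3(BJ)/def2-SVP raises the barrier, counted from the reactant at its lowest located minimum, by 2.5 kcal/mol. Next, the second functional. In electronic energy in the gas phase, the change from B3LYP-D3(BJ)/def2-SVP to PBE0-D3(BJ)/def2-SVP//B3LYP-D3(BJ)/def2-SVP raises the barrier, counted from the reactant at its lowest located minimum, by 2.0 kcal/mol. I end with the remaining basis set. In electronic energy in the gas phase, the change from B3LYP-D3(BJ)/def2-SVP to PBE0-D3(BJ)/def2-TZVP//B3LYP-D3(BJ)/def2-SVP raises the barrier, counted from the reactant at its lowest located minimum, by 4.5 kcal/mol.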